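Start with the two starting materials as drawn, `C[C:8](C)([C:2]#N)[C:9]([NH2:4])=O` and `C[C:8](C)([C:2]#N)[C:9](=O)[NH:4]N`. In each, C8 carries two methyl groups, the cyano group through C2, and the carbonyl carbon C9. C9 in turn carries N4. The one change sits on N4: at the varied position the hydrogen member has a hydrogen, and the amino member has an amino group. N4 is itself a reacting atom, gaining one bond and losing another in the same step. The bond N4-C2 forms, while C8-C2 and C9-N4 break. The fragments are `C[C:8](C)=[C:9]=O` and, as its partner, `N#[C:2][NH2:4]` or `N#[C:2][NH:4]N`. The four atoms N4, C2, C8 and C9 make up the ring at the transition state.

The forecaster reasoned that an amino group on N4 would push up the energy of the lone pair on N4, with two lone pairs next to each other. It reasoned that N4 would then reach for C2 more willingly. It argued that the amino group would also weaken the sharing of that lone pair with the carbonyl, and that C9-N4 would let go more easily. The forecaster judged that the ketene side would bring no difference. The forecaster expected the amino member to have the lower barrier; it expected the gap to be limited, since the group would act at one atom of the ring.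

Barriers are counted from the minimum at the reactant end of the path; unless something else is named they are given in electronic energy, in the gas phase, at ωB97M-V/def2-TZVP//B3LYP-D3(BJ)/def2-SVP. On the direction of the effect, the blind forecast that the amino member would have the lower barrier holds: the barrier in electronic energy above the minimum at the reactant end of the path at ωB97M-V/def2-TZVP//B3LYP-D3(BJ)/def2-SVP in the gas phase for the hydrogen member, 92.0 kcal/mol, is higher than that for the amino member, 86.5 kcal/mol. The blind forecast of 3.0 kcal/mol for the gap by which the amino member would lie below the other, both barriers taken in electronic energy above the minimum at the reactant end of the path at ωB97M-V/def2-TZVP//B3LYP-D3(BJ)/def2-SVP in the gas phase, came out 2.5 kcal/mol too small. Set side by side, the barrier in electronic energy above the minimum at the reactant end of the path at ωB97M-V/def2-TZVP//B3LYP-D3(BJ)/def2-SVP in the gas phase of the amino member lies 5.5 kcal/mol below that of the hydrogen member.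

Now the transition states, bond by bond. To follow them, note that the bond orders are of Wiberg's kind, in the IAO basis, at B3LYP-D3(BJ)/def2-SVP. The question to open with is the new bond from N4 to C2. N4-C2 at the transition state of the hydrogen member, 1.51 Å, and that bond at the transition state of the amino member, 1.50 Å, are about the same. The share of its change in bond order that N4-C2 has made at the transition state of the hydrogen member, 68%, and that at the transition state of the amino member, 68%, are about the same.

The other bond at N4 is the one to C9. C9-N4 at the transition state of the hydrogen member, 2.06 Å, and N4-C9 at the transition state of the amino member, 2.05 Å, are about the same. The share of its change in bond order that C9-N4 has made at the transition state of the hydrogen member, 71%, and the share of its change in bond order that N4-C9 has made at the transition state of the amino member, 71%, are about the same.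

That leaves C8-C2, the one breaking bond with both ends away from N4. C8-C2 at the transition state of the amino member, 1.62 Å, is shorter than that bond at the transition state of the hydrogen member, 1.67 Å. The share of its change in bond order that C8-C2 has made at the transition state of the hydrogen member, 34%, is larger than that at the transition state of the amino member, 26%.

Now each member on its own terms. At the transition state of the hydrogen member, C8-C2 is less advanced than N4-C2, and at the transition state of the hydrogen member, C8-C2 is less advanced than C9-N4. N4-C2 is further along than C8-C2 at the transition state of the amino member, and at the transition state of the amino member, C8-C2 is less advanced than N4-C9. Along the path as a whole, the transition state is central in both members.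

Next comes the product end of the path. The reaction energy in electronic energy between the minima at the two ends of the path at ωB97M-V/def2-TZVP//B3LYP-D3(BJ)/def2-SVP in the gas phase for the hydrogen member, 43.0 kcal/mol, and that for the amino member, 43.1 kcal/mol, are about the same.

The calculation also arrives at a barrier of 88.3 kcal/mol in electronic energy above the minimum at the reactant end of the path at B3LYP-D3(BJ)/def2-SVP in the gas phase for the hydrogen member. Its counterpart is a barrier of 85.4 kcal/mol in electronic energy above the minimum at the reactant end of the path at B3LYP-D3(BJ)/def2-SVP in the gas phase for the amino member.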